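Here is the reaction as drawn, and I want you to read the groups on it first: `CC(=O)O[C:6]1=[CH:10]CCC1.FC(F)(F)[C:4](=[O:7])[O:2][OH:5]>>CC(=O)O[C@:6]12CCC[C@H:10]1[O:5]2.FC(F)(F)[C:4]([OH:7])=[O:2]`. What sits on the reacting atoms? The alkene lies in a five-membered carbon ring. Its two ends are C6 and C10: C6 carries an acetoxy group, bonded through its oxygen, and C10 carries one hydrogen. Now the second molecule. O5 carries H5 and is joined to O2, and O2 sits on C4, which also bears the carbonyl oxygen O7 and the trifluoromethyl group.

As drawn, from left to right, this step is an epoxidation of an alkene by a peracid (the Prilezhaev reaction).

You can read the changes straight off the drawing: C6-O5 forms, C10-O5 forms, H5-O7 forms, O5-O2 breaks and O5-H5 breaks.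

What could you say from the structures alone? The forecaster reasoned that the acetoxy group should donate through its oxygen and make C10 the nucleophilic end. It reasoned that the trifluoromethyl group should make O5 a strongly electrophilic oxygen donor and ease the cleavage of O5-O2. The forecaster concluded that these two effects should bring the barrier down. The forecaster reasoned that a strongly exothermic step should reach its transition state early. The forecaster expected C10-O5 to start forming at the transition state, with H5 still on O5. The forecaster expected H5 to move to O7 only once O5-O2 had essentially broken. It reasoned that the path would therefore run in two stages, oxygen transfer and then proton relocation.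

For the walk along the path, take this convention: energies are given in electronic energy at B3LYP-D3(BJ)/def2-SVP in the gas phase and a barrier is counted from the complex of the two partners, unless something else is named. For the bonds, the charges are IAO charges and the bond orders are of Wiberg's kind, in the IAO basis.

Watch O5 and the four atoms around it, C6, C10, H5 and O2: once 2% of the stretch of the path in which the bonds change lies behind, the electronic energy at B3LYP-D3(BJ)/def2-SVP in the gas phase has come to 15.0 kcal/mol above the complex of the two partners; C6-O5 measures 2.51 Å (bond order 0.05), C10-O5 measures 2.44 Å (0.07), H5-O7 measures 1.86 Å (0.07), O5-H5 measures 0.99 Å (0.78), O5-O2 measures 1.52 Å (0.86).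

Where does the transition state lie? The transition state is reached at 21% of the stretch of the path in which the bonds change. Compare O5-O2 with C6-O5 there: at the transition state, O5-O2 is further along than C6-O5. Then set O5-O2 beside O5-H5: at the transition state, O5-O2 is further along than O5-H5. The blind forecast that the transition state would be early holds: judged by how far the bond changes have come at the transition state, 18% on average (under 40% early, over 60% late), the transition state is early; the per cent of the stretch says where it lies on the way, which is another measure.

How high is the climb? The calculation finds a barrier that comes to 22.8 kcal/mol in electronic energy above the complex of the two partners at ωB97M-V/def2-TZVP//B3LYP-D3(BJ)/def2-SVP in the gas phase. Next to it stands a barrier that comes to 18.1 kcal/mol in electronic energy above the complex of the two partners at B3LYP-D3(BJ)/def2-SVP in the gas phase. The blind forecast of 11.0 kcal/mol for the barrier in electronic energy above the complex of the two partners at B3LYP-D3(BJ)/def2-SVP in the gas phase lies 7.1 kcal/mol under the calculated value.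

Do the bonds change together or one after the other? O5-O2 reaches half of its change at 28% of the stretch of the path in which the bonds change, and C10-O5 reaches half of its change at 38% of that stretch. Now for C6: C6-O5 reaches half of its change at 65% of that stretch. Along the path C6-O5 lags behind C10-O5. On the sequence of C10-O5 and the bond to the proton: the blind forecast that C10-O5 would change before H5-O7 along the path holds: along the path C10-O5 changes before H5-O7. And what of H5 itself? H5-O7 reaches half of its change at 90% of the stretch of the path in which the bonds change, and O5-H5 reaches half of its change at 91% of that stretch. Along the path H5-O7 and O5-H5 change together. The blind forecast that the path would run in two stages does not hold: along the path the bonds change in one stage.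

Now turn to O5-O2 and H5-O7 once more, and keep an eye on C6-O5: once 76% of the stretch of the path in which the bonds change lies behind, the electronic energy at B3LYP-D3(BJ)/def2-SVP in the gas phase has come to 9.0 kcal/mol below the complex of the two partners; C6-O5 measures 1.79 Å (bond order 0.52), C10-O5 measures 1.48 Å (0.85), H5-O7 measures 1.67 Å (0.20), O5-H5 measures 1.07 Å (0.63), O5-O2 measures 2.35 Å (0.03).

At 76% of that stretch the path is not yet at its end: the energy there lies 46.5 kcal/mol above the minimum at the product end of the path. The calculation gives a reaction energy of -55.5 kcal/mol in electronic energy between the minima at the two ends of the path at B3LYP-D3(BJ)/def2-SVP in the gas phase.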